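What does one swapped group on the ring-closing nitrogen do to the height of the barrier? I start from the structures. The methyl member is `C/[N:8]=[CH:1]\[C:3](C)=[C:6](/C)N`. The amino member is `C[C:3](/[CH:1]=[N:8]\N)=[C:6](/C)N`. I read both chains the same way: N8 is doubly bonded to C1, C1 is singly bonded to C3, and C3 is doubly bonded to C6. C6 carries a methyl group and an amino group in both. C3 carries a methyl group in both. The only thing that differs is the group on N8.

Where does that group sit relative to the reacting atoms? I check the product, `C[N:8]1[CH:1]=[C:3](C)[C:6]1(C)N`. It is a ring of four atoms. The C6-N8 bond forms. The C6-C3 bond drops to a single bond, the C3-C1 bond rises to a double bond, and the C1-N8 bond drops to a single bond. The varied group sits directly on an atom that gains a bond. The reacting atoms form a ring of four at the transition state in both members.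

My questions are these. How high is each barrier? How long is the new bond at each saddle point? What charge sits on its two ends? Where does each step end?

I need an energy now, and I fix the convention: the level is ωB97M-V/def2-TZVP//B3LYP-D3(BJ)/def2-SVP in the gas phase and the energies are given in electronic energy, unless something else is named; a barrier is counted from the minimum at the reactant end of the path. For the barrier, the calculation finds that going from the methyl member to the amino member raises the barrier in electronic energy above the minimum at the reactant end of the path at ωB97M-V/def2-TZVP//B3LYP-D3(BJ)/def2-SVP in the gas phase by 6.4 kcal/mol, from 46.6 kcal/mol to 53.0 kcal/mol.

Now the transition states. The group stands on N8. The bond to ask about is C6-N8. In the optimised structures, C6-N8 at the transition state of the methyl member, 2.26 Å, is shorter than that bond at the transition state of the amino member, 2.30 Å. As for the position along the path, the transition state is early in both members.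

Next the charges, and I note that charges are IAO charges and bond orders are Wiberg bond orders in the IAO basis, at B3LYP-D3(BJ)/def2-SVP. I take N8 itself, the atom that bears the varied group. There, the charge on N8 at the transition state of the methyl member, -0.39 e, is more negative than that at the transition state of the amino member, -0.36 e. Then I go to the other end of the new bond, C6, whose own groups are unchanged. Here the charge on C6 at the transition state of the methyl member, 0.21 e, and that at the transition state of the amino member, 0.22 e, are about the same.

One question is left: where does each step end? Between the minima, the reaction energy in electronic energy between the minima at the two ends of the path at ωB97M-V/def2-TZVP//B3LYP-D3(BJ)/def2-SVP in the gas phase for the amino member, 17.9 kcal/mol, is higher than that for the methyl member, 14.3 kcal/mol.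

I finish with the barriers at the level of the geometries. The methyl member has a barrier of 44.2 kcal/mol in electronic energy above the minimum at the reactant end of the path at B3LYP-D3(BJ)/def2-SVP in the gas phase for the methyl member. The amino member has a barrier of 52.7 kcal/mol in electronic energy above the minimum at the reactant end of the path at B3LYP-D3(BJ)/def2-SVP in the gas phase for the amino member.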